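How much does the barrier of this step depend on the kind of calculation, and what do I allow for on a next step of the same kind?

Let us start with what the drawing shows: `C/[CH:8]=[C:5](/C)N.[H]/[N:6]=[C:2](/C)N>>C[C@@:2]1(N)[NH:6][C@:5](C)(N)[C@@H:8]1C`. On the left stand an enamine and an amidine. In the enamine, C5 bears a methyl group and an amino group, and its neighbour C8 bears a methyl group and a hydrogen. In the amidine, C2 bears a methyl group and an amino group, and N6 bears a hydrogen. This step is classed by the bonds that change in it: a carbon-carbon bond forms, a carbon-nitrogen bond forms, a carbon-carbon double bond becomes a single bond and a carbon-nitrogen double bond becomes a single bond; the other members are steps that start from two molecules, taken from a public data set and computed anew, that share this pattern. The class takes in which changing bonds share an atom and leaves out all else in a structure; in size the members go up to 10 non-hydrogen atoms.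

Now the step itself, label by label. The double bond of the enamine joins C5 and C8, and the double bond of the amidine joins C2 and N6. C8 of the enamine joins C2 of the amidine in the new bond C2-C8, and N6 of the amidine joins C5 of the enamine in the new bond N6-C5. C5-C8 drops to a single bond, and C2-N6 drops to a single bond. At the saddle point the reacting atoms form a ring of four atoms. What is new in the product, the azetidine `C[C@H:8]1[C@@:5](C)(N)[NH:6][C@@:2]1(C)N`, is a four-membered ring running from C2 through N6 and C5 to C8. C2 and C5 each now carry two ring bonds beside a methyl group and an amino group, C8 carries two ring bonds beside a methyl group and a hydrogen, and N6 is a ring nitrogen with one hydrogen.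

Gas phase, electronic energies, barriers from the separated molecules; the geometries come from B3LYP-D3(BJ)/def2-SVP. At M06-2X/def2-TZVP this step's barrier is 55.0 kcal/mol, at ωB97M-V/def2-TZVP 53.7 kcal/mol: a move by -1.3 kcal/mol. The class's own record, 85 steps computed alike: a median move of -1.0 kcal/mol, eight of ten from -2.0 kcal/mol to -0.4 kcal/mol: this step lies inside that span. Take the barrier at M06-2X/def2-TZVP of a next step computed alike and add the median of its class; the barrier at ωB97M-V/def2-TZVP should lie within 1.0 kcal/mol of that: in the class itself that held for eight of ten or more of the steps. Taken as it is, this step's barrier at M06-2X/def2-TZVP misses the one at ωB97M-V/def2-TZVP by 1.3 kcal/mol; the class's median added gives a sum of 54.0 kcal/mol, 0.3 kcal/mol away: within the allowance. The 85 steps counted include this step.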